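In `C(#N)c1[c:6]([Cl:1])cc(cn1)N1C(=S)N(c2ccc(OC3CCNCC3)nc2)C2(CCC2)C1=O.n1ccc[n-:7]1>>c1c[n:7](nc1)-[c:6]1c(C#N)ncc(c1)N1C(=O)C2(N(c3ccc(OC4CCNCC4)nc3)C1=S)CCC2.[Cl-:1]`, C6 bears Cl1 and stands next to the ring carbon that carries the cyano group. The ring around C6 has a ring nitrogen bonded to that cyano-bearing carbon, and the other neighbour of C6 is a ring carbon with a hydrogen. The next carbon round the ring carries the nitrogen of a further ring, and that ring holds a carbonyl group and a thiocarbonyl group. N7 is a nitrogen of the pyrazolide, which carries the formal negative charge. Two bonds change: C6-N7 forms and C6-Cl1 breaks.

As drawn, the step is an attack of an anion at a halogen-bearing aromatic carbon.

The forecaster reasoned that negative charge gathering in the ring could flow onto the cyano group beside C6. It thought the ring nitrogen would help mainly through induction. The forecaster judged C6 to be activated, and it thought the pyrazolide a moderate nucleophile. The forecaster expected that charge could spread over the large substrate at the transition state, and that this spreading would ease the barrier. It reasoned that any addition intermediate should be shallow or absent with chloride as the leaving group. The forecaster pictured a transition state with the bond to N7 substantially formed and the bond to Cl1 moderately stretched.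

What do the optimised structures hold? The reactant has C6-Cl1 measuring 1.73 Å at the reactant end of the path. The saddle point shows lengths of 2.01 Å for C6-N7 and 1.76 Å for C6-Cl1 in the transition structure. For the bond to N7, the forecast of 1.80 Å for C6-N7 is 0.21 Å shorter than the calculated value. The guess of 2.03 Å for C6-Cl1 is 0.27 Å longer than the calculated value. The product has a C6-N7 length of 1.41 Å at the path's product end.

How far has each bond changed at the saddle point? GFN2-xTB supplied both the charges and the Wiberg bond orders. The calculation pairs C6-N7 with a bond order of 0.38 at the saddle and C6-Cl1 with a bond order of 0.94. Which partner gives up electrons? The pyrazolide has given up charge at the transition state, and the substrate has taken up charge at the transition state.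

How high is the barrier for this step? Barriers count from the two partners' complex, as gas-phase electronic energy, unless said otherwise. The origin of the geometries and energies is OrbMol v2, a neural network potential. The computed climb is a barrier that comes to 29.2 kcal/mol. The blind forecast of 14.0 kcal/mol for the barrier lies 15.2 kcal/mol under the calculated value. For the products, the calculation records a reaction energy of -31.9 kcal/mol between the two end minima, the products staying together as one complex. A single initial conformer lies behind the barrier. The potential aims to copy ωB97M-V with def2-TZVPD. To agree with DFT on similar steps, the energy of the saddle point was lowered by three tenths of a kcal/mol.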